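`C[C:5](O)([OH:2])[CH:8](O)O.[H]/[N:6]=[CH:3]\C`

C5 carries a methyl group and two hydroxyl groups, one of them the O2-H2 group, and it is bonded to C8. C8 bears two hydroxyl groups and a hydrogen. In the partner, C3 carries a methyl group and a hydrogen and is doubly bonded to N6, which bears a hydrogen of its own. The step as drawn is `C[C:5](O)([OH:2])[CH:8](O)O.[H]/[N:6]=[CH:3]\C>>C[C:5](O)=[O:2].C[CH:3]([NH2:6])[CH:8](O)O`. Reading across the arrow, C8-C5 breaks and C8-C3 forms, so the carbon with its two hydroxyl groups passes from C5 to C3. H2-O2 breaks and N6-H2 forms, so the hydrogen passes from oxygen to nitrogen. C5-O2 rises to a double bond, and C3-N6 drops to a single bond. Two bonds form and two break in the same step. At the saddle point, the reacting atoms form a ring of six atoms.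

The saddle point and the minima on both sides were optimised at B3LYP-D3(BJ)/def2-SVP, and every other level here is a single point on those geometries. How high does this saddle point lie at each level? How far apart do the levels place it? What reaction energy does each level give? For the energies, the level is B3LYP-D3(BJ)/def2-SVP in the gas phase and the energies are given in electronic energy, unless something else is named; a barrier is counted from the separated molecules.

Consider the shifts from the geometry's own level. In electronic energy in the gas phase, the change from B3LYP-D3(BJ)/def2-SVP to M06-2X/def2-TZVP//B3LYP-D3(BJ)/def2-SVP raises the barrier, counted from the separated molecules, by 13.0 kcal/mol. The second single point gives its own shift: in electronic energy in the gas phase, the change from B3LYP-D3(BJ)/def2-SVP to ωB97M-V/def2-TZVP//B3LYP-D3(BJ)/def2-SVP raises the barrier, counted from the separated molecules, by 12.9 kcal/mol.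

The barriers themselves come next, in the same order of levels. With the saddle point and the minima on both sides kept as optimised at B3LYP-D3(BJ)/def2-SVP, the barrier in electronic energy above the separated molecules in the gas phase comes to 49.6 kcal/mol at B3LYP-D3(BJ)/def2-SVP, 62.6 kcal/mol at M06-2X/def2-TZVP and 62.5 kcal/mol at ωB97M-V/def2-TZVP.

The last question concerns the two sides of the step, from `CC(O)(O)C(O)O` and `[H]/N=C\C` to `CC(=O)O` and `CC(N)C(O)O`. On the relaxed minima, the calculation arrives at a -24.5 kcal/mol reaction energy in electronic energy between the separate, relaxed molecules of the two sides at B3LYP-D3(BJ)/def2-SVP in the gas phase. A single point on those minima yields a -22.4 kcal/mol reaction energy in electronic energy between the separate, relaxed molecules of the two sides at M06-2X/def2-TZVP//B3LYP-D3(BJ)/def2-SVP in the gas phase. The other single point yields a -23.5 kcal/mol reaction energy in electronic energy between the separate, relaxed molecules of the two sides at ωB97M-V/def2-TZVP//B3LYP-D3(BJ)/def2-SVP in the gas phase.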